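`O=[C:6]=[CH2:8].C1C[CH:9]=[CH:4]O1`

Notes to self on what "the barrier" means for this step. Bonds that change: C8-C4 forms and C6-C9 forms, and C8-C6 drops to a single bond and C9-C4 drops to a single bond. The partners are `O=[C:6]=[CH2:8]` and `C1C[CH:9]=[CH:4]O1`, and the product is `O=[C:6]1[CH2:8][C@H:4]2OCC[C@@H:9]12`. As drawn, the product has a four-membered ring carrying the carbonyl group, fused to the five-membered ring that holds the oxygen.

There is one saddle point for this step. How high does it lie, and how does the figure depend on the kind of energy I quote? Convention for everything below: barriers are counted from the separated molecules; unless something else is named they are given in electronic energy, in the gas phase, at ωB97M-V/def2-TZVP//B3LYP-D3(BJ)/def2-SVP.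

On that convention the saddle point has a barrier of 15.7 kcal/mol in electronic energy above the separated molecules at ωB97M-V/def2-TZVP//B3LYP-D3(BJ)/def2-SVP in the gas phase. That is the bare figure, and each correction goes on top of it.

Zero-point energy comes next: going from electronic energy to electronic energy with zero-point energy at B3LYP-D3(BJ)/def2-SVP in the gas phase raises the barrier, counted from the separated molecules, by 3.1 kcal/mol. The corrected value is a barrier of 18.8 kcal/mol in electronic energy with zero-point energy above the separated molecules at ωB97M-V/def2-TZVP//B3LYP-D3(BJ)/def2-SVP in the gas phase.

Then enthalpy: going from electronic energy to enthalpy at B3LYP-D3(BJ)/def2-SVP in the gas phase raises the barrier, counted from the separated molecules, by 1.6 kcal/mol. The calculation puts this at a barrier of 17.4 kcal/mol in enthalpy above the separated molecules at ωB97M-V/def2-TZVP//B3LYP-D3(BJ)/def2-SVP in the gas phase.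

Then free energy, where two molecules become one saddle point. What does this change of kind do to the figure? Here going from electronic energy to free energy (harmonic, 1 atm) at B3LYP-D3(BJ)/def2-SVP in the gas phase raises the barrier, counted from the separated molecules, by 15.3 kcal/mol. The result is a barrier of 31.1 kcal/mol in free energy (harmonic, 1 atm) above the separated molecules at ωB97M-V/def2-TZVP//B3LYP-D3(BJ)/def2-SVP in the gas phase.

Standard state next. The usual standard state for a free energy of dissolved species is a concentration of one mole per litre for each species, whereas gas-phase thermochemistry refers each species to a pressure of one atmosphere. With that change of reference I get a barrier of 29.2 kcal/mol in free energy (harmonic, 1 M) above the separated molecules at ωB97M-V/def2-TZVP//B3LYP-D3(BJ)/def2-SVP in the gas phase.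

Last, the treatment of the low modes. At the molar reference this gives a barrier of 29.2 kcal/mol in free energy (low modes after Grimme, 1 M) above the separated molecules at ωB97M-V/def2-TZVP//B3LYP-D3(BJ)/def2-SVP in the gas phase. Back at the pressure reference the same treatment yields a barrier of 31.1 kcal/mol in free energy (low modes after Grimme, 1 atm) above the separated molecules at ωB97M-V/def2-TZVP//B3LYP-D3(BJ)/def2-SVP in the gas phase.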